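Let us start with what the drawing shows. The diene `[CH2:3]=[CH:8]/[CH:7]=[CH:4]/Br` carries a bromine on C4, one of its two ends, while the other end, C3, is a plain methylene. The partner `O=C1[CH:1]=[CH:9]C(=O)O1` is a five-membered ring in which the double bond C1-C9 has a carbonyl group on either side, and the two carbonyl carbons are bridged by an oxygen. For the product `O=C1OC(=O)[C@@H:1]2[CH2:3][CH:8]=[CH:7][C@H:4](Br)[C@H:9]12` to arise, C3-C1 forms and C4-C9 forms, and at the transition state the reacting atoms make a ring of six atoms, in the endo shape. Within that ring, C8-C7 rises to a double bond, and C3-C8 drops to a single bond. C7-C4 drops to a single bond, and so C1-C9 drops to a single bond as well.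

What would one say with the structures alone? The forecaster reasoned that the two carbonyl groups make the ring alkene a willing partner for an ordinary diene. It thought that bromine pulls a little and gives a little, so that the diene should be electronically almost unchanged. The forecaster expected the bromine at a bond-forming end to add some cost to the barrier and to the adduct. For the reaction energy, it reasoned that two pi bonds traded for two sigma bonds should release a good deal of energy.

Now we need a convention for our energies: what follows is electronic energy at ωB97M-V/def2-TZVP on geometries from B3LYP-D3(BJ)/def2-SVP in the gas phase wherever nothing else is named, with each barrier counted from the separated molecules. For this saddle point the calculation finds a barrier in electronic energy above the separated molecules at ωB97M-V/def2-TZVP//B3LYP-D3(BJ)/def2-SVP in the gas phase that comes to 14.1 kcal/mol. On the height of the climb, the blind forecast of 16.0 kcal/mol for the barrier in electronic energy above the separated molecules at ωB97M-V/def2-TZVP//B3LYP-D3(BJ)/def2-SVP in the gas phase came out 1.9 kcal/mol too high, which counts as a hit. The blind forecast of -34.0 kcal/mol for the reaction energy in electronic energy between the separate, relaxed molecules of the two sides at ωB97M-V/def2-TZVP//B3LYP-D3(BJ)/def2-SVP in the gas phase came out 12.2 kcal/mol too high.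

That is only one of the numbers we can write next to this saddle point, and we walk through the others in turn. Zero-point energy is the vibrational energy that a molecule keeps even in its lowest vibrational state. With it included, going from electronic energy to electronic energy with zero-point energy at B3LYP-D3(BJ)/def2-SVP in the gas phase raises the barrier, counted from the separated molecules, by 1.7 kcal/mol. The next kind on the board is enthalpy, and going from electronic energy to enthalpy at B3LYP-D3(BJ)/def2-SVP in the gas phase moves the barrier, counted from the separated molecules, by 0.9 kcal/mol, which counts as about the same. Then comes free energy, where going from electronic energy to free energy (harmonic, 1 atm) at B3LYP-D3(BJ)/def2-SVP in the gas phase raises the barrier, counted from the separated molecules, by 14.9 kcal/mol. If we treat the low modes differently, we arrive at a barrier in free energy (low modes after Grimme, 1 atm) above the separated molecules at ωB97M-V/def2-TZVP//B3LYP-D3(BJ)/def2-SVP in the gas phase that comes to 29.5 kcal/mol. Finally we change the standard state of the harmonic value, and we write down a barrier in free energy (harmonic, 1 M) above the separated molecules at ωB97M-V/def2-TZVP//B3LYP-D3(BJ)/def2-SVP in the gas phase that comes to 27.1 kcal/mol.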